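Question: for the step `CC/[N:8]=[C:5](\C)[O:1][C:4](=O)COC>>CC[N:8]([C:5](C)=[O:1])[C:4](=O)COC`, which bonds change, how high is the barrier, and how do the changes run along the path?

Answer: N8 carries an ethyl group and is double-bonded to C5. C5 also carries a methyl group and is singly bonded to O1. O1 is in turn bonded to C4, the carbonyl carbon of an ester group, and the carbon next to C4 carries a methoxy group. As drawn, from left to right, this step is a Mumm rearrangement. As drawn, N8-C4 forms and O1-C4 breaks, so the acyl group on O1 passes to N8. In the same step C5-N8 drops to a single bond and C5-O1 rises to a double bond. N8 thus bears the ethyl group and two carbonyl groups on the product side.

From the structures one would expect a costly transition state, with N8, C5, O1 and C4 held in one cyclic arrangement and no second molecule to relay the shift. The forecaster reasoned that the methoxy group would pull electron density from C4 and make it a better electrophile, which should lower the barrier somewhat. The forecaster expected N8 to build up tetrahedral character at C4 before O1-C4 lengthened appreciably, since the carbonyl could accept the nitrogen while O1 was still held. The rupture of O1-C4 should come on the downhill side. The forecaster judged that the single transition state would lie near the middle of the path. The forecaster concluded that the path would run in two stages through that one transition state.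

Turning to the calculation, here the level is B3LYP-D3(BJ)/def2-SVP in the gas phase, energies are told in electronic energy and a barrier is measured from the minimum at the reactant end of the path, save where something else is named. Bond orders are Wiberg bond orders in the IAO basis and charges are IAO charges. The two bonds to watch along the path are N8-C4 and O1-C4. 1% into the stretch of the path in which the bonds change, the electronic energy at B3LYP-D3(BJ)/def2-SVP in the gas phase stands at 2.6 kcal/mol above the minimum at the reactant end of the path; N8-C4 is 2.48 Å long (bond order 0.03), O1-C4 is 1.40 Å long (0.91).

Where does the transition state lie? The transition state comes at 34% of the stretch of the path in which the bonds change. The blind forecast that the transition state would be central holds: at the transition state the two forming and breaking bonds stand, on average, at 43% of their change in bond order; under 40% counts as early and over 60% as late, so it is central; the per cent of the stretch measures something else, the place on the way.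

How high does the energy stand at that saddle point? The calculation puts it at a barrier of 17.7 kcal/mol at ωB97M-V/def2-TZVP//B3LYP-D3(BJ)/def2-SVP in the gas phase, in electronic energy, above the minimum at the reactant end of the path. Right beside it stands a barrier of 16.5 kcal/mol at B3LYP-D3(BJ)/def2-SVP in the gas phase, in electronic energy, above the minimum at the reactant end of the path. The blind forecast of 29.0 kcal/mol for the barrier in electronic energy above the minimum at the reactant end of the path at B3LYP-D3(BJ)/def2-SVP in the gas phase came out 12.5 kcal/mol too high.

Do the bonds change together or one after the other? The blind forecast that N8-C4 would change before O1-C4 along the path does not hold: along the path O1-C4 and N8-C4 change together. Taking each bond on its own, O1-C4 is half changed at 35% of the stretch of the path in which the bonds change, and N8-C4 is half changed at 38% of that stretch. On the profile as a whole, the blind forecast that the path would run in two stages does not hold: the path has a single stage.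

The same two bonds, N8-C4 and O1-C4, are the ones to read again on the far side of the saddle point. 99% into the stretch of the path in which the bonds change, the electronic energy at B3LYP-D3(BJ)/def2-SVP in the gas phase stands at 12.7 kcal/mol below the minimum at the reactant end of the path; N8-C4 is 1.43 Å long (bond order 0.98), O1-C4 is 2.67 Å long (0.01). At 99% of that stretch the path is not yet at its end: the energy there lies 4.7 kcal/mol above the minimum at the product end of the path. The step has a reaction energy of -17.4 kcal/mol at B3LYP-D3(BJ)/def2-SVP in the gas phase, in electronic energy, between the minima at the two ends of the path.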